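`N#Cc1[nH]c[cH:1][n:7]1`

Three atoms make up the ring in which everything here happens: C1, H1 and N7. In the reactant `N#Cc1[nH]c[cH:1][n:7]1` the carbon C1 and the nitrogen N7 are neighbours in a five-membered ring that also holds an N-H group and, on the carbon between the two nitrogens, a cyano group. H1 sits on C1. In the product `[N-]=C=C1NC=[C+:1][NH:7]1` the same hydrogen sits on N7, C1 is drawn with a positive formal charge, and the nitrogen at the end of the former cyano group is drawn with a negative one. The whole step is written as `N#Cc1[nH]c[cH:1][n:7]1>>[N-]=C=C1NC=[C+:1][NH:7]1`.

Two bonds change. C1-H1 breaks. N7-H1 forms. The hydrogen passes from one atom to the atom next door, so the transition state closes a ring of three atoms.

A sceptic does not take a drawing for an answer, and asks what has to be known. Where do the atoms stand at a point near the reactant end of the path, and what is the energy there? Where along the path does the transition state lie? How high is the barrier, and what does a second level of theory make of it? Where do the atoms stand at a point toward the product end?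

Before any of this can be said, the terms must be fixed. On the bonding side, bond orders are Wiberg bond orders in the IAO basis and charges are IAO charges. On the energy side, energies are given in electronic energy at B3LYP-D3(BJ)/def2-SVP in the gas phase, unless something else is named, and a barrier is counted from the minimum at the reactant end of the path.

Now to the reactant end. The things to look at are the distance of H1 from the carbon that holds it and its distance from the nitrogen beside it. The calculation finds that 12% into the stretch of the path in which the bonds change, the electronic energy at B3LYP-D3(BJ)/def2-SVP in the gas phase stands at 63.6 kcal/mol above the minimum at the reactant end of the path; N7-H1 is 1.49 Å long (bond order 0.08), C1-H1 is 1.16 Å long (0.83).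

Next comes the question of how each bond goes through its change. For the bond to carbon, C1-H1 is half changed at 47% of the stretch of the path in which the bonds change. For the bond to nitrogen, N7-H1 is half changed at 52% of that stretch.

Where, then, is the top? The calculation finds that the transition state lies at 55% of that stretch. As for its character, judged by how far the bond changes have come, the transition state is central. Does anything interrupt the passage of the hydrogen? By the calculation, the path runs in one stage.

How high is the top? The calculation gives a barrier of 89.4 kcal/mol in electronic energy above the minimum at the reactant end of the path at B3LYP-D3(BJ)/def2-SVP in the gas phase. A careful reader asks at once what another functional with another basis returns on the same geometries, and there the calculation gives a barrier of 89.4 kcal/mol in electronic energy above the minimum at the reactant end of the path at ωB97M-V/def2-TZVP//B3LYP-D3(BJ)/def2-SVP in the gas phase.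

One thing remains to be known: the far side of the top. What to look at there is again H1, now with its distance to N7 read as that of the bond being made and its distance to C1 as that of the bond being given up. On that side the calculation finds that 79% into the stretch of the path in which the bonds change, the electronic energy at B3LYP-D3(BJ)/def2-SVP in the gas phase stands at 82.3 kcal/mol above the minimum at the reactant end of the path; N7-H1 is 1.07 Å long (bond order 0.72), C1-H1 is 1.56 Å long (0.13).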